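Which bonds have to be made and broken in `O=c1o[cH:1][c:8](C(F)(F)F)[cH:5][cH:2]1.CS[C:9]#[C:3]C>>CS[C:9]1=[C:3](C)[C@H:1]2OC(=O)[C@@H:2]1[CH:5]=[C:8]2C(F)(F)F`?

The step drawn here, read from left to right, is a Diels-Alder reaction of a 2-pyrone with an alkyne.

Two bonds form, C2-C9 and C1-C3, each joining one carbon of the pyrone to one carbon of the alkyne. The drawing shows no bond broken: beyond the two new bonds, the changes are changes of bond order.

In the pyrone, `O=c1[cH:2][cH:5][c:8](C(F)(F)F)[cH:1]o1`, a six-membered ring holds one oxygen with a carbonyl carbon bonded to it. From that oxygen the ring runs through C1, C8, C5 and C2 to the carbonyl carbon. C1, C5 and C2 each carry one hydrogen, and C8 bears the trifluoromethyl group. The alkyne, `C[C:3]#[C:9]SC`, has C9 and C3 joined by a triple bond, with a methylthio group on C9 and a methyl group on C3.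

The product, `CS[C:9]1=[C:3](C)[C@H:1]2OC(=O)[C@@H:2]1[CH:5]=[C:8]2C(F)(F)F`, is one molecule, a bicyclic lactone with C1 and C2 as its bridgeheads. Three bridges link them: C3 and C9; C8 and C5; the ring oxygen and the carbonyl carbon. C1 has four single bonds, to hydrogen, the ring oxygen, C3 and C8. C2 has four single bonds, to hydrogen, the carbonyl carbon, C9 and C5. The drawing fixes the configuration at both of these atoms.

C8-C1 drops to a single bond, and C2-C5 drops to a single bond. C5-C8 rises to a double bond. C9-C3, triple in the alkyne, is a double bond in the product.

The two levels differ in how the energy is computed, not in the structures: the geometries are those of B3LYP-D3(BJ)/def2-SVP; each reaction energy is taken between the separate, relaxed molecules of the two sides; electronic energies in the gas phase are used throughout.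

For this step the calculation gives a reaction energy of -28.3 kcal/mol at B3LYP/def2-SVP and of -39.2 kcal/mol at B3LYP-D3(BJ)/def2-SVP: the reaction energy shifts by -10.9 kcal/mol.

Over 389 counted steps of this class, the median shift is -9.0 kcal/mol and eight of ten fall between -10.6 kcal/mol and -7.8 kcal/mol; this step, one of those counted, lies under that span.

For a further step of this class, the class's rule gives that step's reaction energy at B3LYP-D3(BJ)/def2-SVP as the one at B3LYP/def2-SVP less 9.0 kcal/mol, allowing 1.6 kcal/mol, as far as that span reaches from the median; the margin tells how well the one level can stand in for the other in this class, not how accurate either is.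

Worked on this step, -28.3 kcal/mol less 9.0 kcal/mol makes -37.3 kcal/mol, against -39.2 kcal/mol at B3LYP-D3(BJ)/def2-SVP; the difference, 1.9 kcal/mol, is outside the margin.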